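What did the forecaster have to go on? It had two reactants, `C[C:7](=O)[C:8](N)=O` and `N/[CH:9]=[CH:4]/O`, the product `C[C:7](=O)[C@H:4](O)[C@@H:9](N)[C:8](N)=O`, and the list of bonds that change. C8-C9 forms, C7-C4 forms, and C8-C7 breaks. The drawn structures show the reacting atoms C7, C8, C9 and C4 closing a ring of four atoms. What it lacked was every number: no energy, no length, no bond order.

How high should the barrier be? The forecaster reasoned that breaking a single bond inside a four-centre arrangement is geometrically awkward and electronically poorly matched, so that the barrier should be large. It thought that the amino and hydroxy groups on one partner and the two carbonyl groups on the other would keep the barrier below the worst cases of this kind. How long should the changing bonds be? The forecaster expected the forming C7-C4 bond to be roughly half made and somewhat longer than a full bond. It expected C8-C7 to be stretched beyond its normal length but not cleaved. Where should the transition state sit? The forecaster argued that the trade of one pi bond and one sigma bond for two sigma bonds should put the product below the reactants. It reasoned that the reorganisation needed would offset this, so that the transition state should be central.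

The saddle point and the energies are the RGD1 data set's: electronic energies at B3LYP-D3/TZVP in the gas phase, each side as the set optimised it, each molecule on its own. The set assigned the saddle point to this reaction with a trained classifier and reports no path followed from it at a DFT level. Bond orders (Wiberg, IAO basis) and IAO charges are ours, at B3LYP-D3(BJ)/def2-SVP on the set's geometries.

What has to be known about the geometry is the length of each changing bond at the saddle point. For the bond between the ketone carbon and the hydroxy-bearing carbon, the optimised structure has a C7-C4 distance of 1.59 Å at the transition state. The forecast of 2.15 Å for C7-C4 was 0.56 Å too long. Next to ask about is the bond that joins the two carbonyl carbons, and here the geometry shows a C8-C7 distance of 2.04 Å. On this length, the forecast of 2.05 Å for C8-C7 was 0.01 Å too long, which counts as a hit. The remaining contact of the ring comes with a C8-C9 distance of 2.38 Å.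

Lengths alone do not say how much bonding there is, and the bond orders speak to that. On how far each has come: C7-C4 has made 89% of its change in bond order, and C8-C7 has made 52% of its change in bond order. For the amide carbon's new bond, C8-C9 has made 19% of its change in bond order. C7-C4 is further along than C8-C9 at the transition state. What do these shares average to? On average the three forming and breaking bonds stand at 53% of their change in bond order at the transition state. As to the position of the saddle point, the blind forecast that the transition state would be central holds: this is a central transition state.

Now the energies. Between the two sides the calculation gives a reaction energy of -28.4 kcal/mol. The way back has a reverse barrier above the product that comes to 59.1 kcal/mol. In the forward direction the climb comes out as a barrier above the separate reactants that comes to 30.7 kcal/mol. The blind forecast of 48.0 kcal/mol for the barrier was 17.3 kcal/mol too high.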